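What stands on the reacting atoms in `CC(C)[C@H:6]([C:4]#[CH:3])[O:9][CH:1]=[CH2:7]>>CC(C)[CH:6]=[C:4]=[CH:3][CH2:7][CH:1]=[O:9]`? C6 carries four groups: a hydrogen, an isopropyl group, the alkyne carbon C4 and the ether oxygen O9. It is the one stereocentre of the molecule.

What lies on either side of C6? On one side, C4 is triple-bonded to C3, and C3 ends the alkyne with its one hydrogen. On the other side, O9 leads to a vinyl group: C1 bears one hydrogen and is double-bonded to C7, a methylene end.

As drawn, from left to right, this step is a propargyl Claisen-type [3,3]-sigmatropic rearrangement to an allene.

Which atoms meet, and which part? The six reacting atoms make up an open chain as drawn, running C7, C1, O9, C6, C4, C3. Its two ends join: C7-C3 is the new bond. The bond in the middle of the chain, O9-C6, breaks. At the saddle point, the reacting atoms form a ring of six atoms.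

What becomes of the other bonds of the chain? C1-O9 rises to a double bond, and C7-C1 drops to a single bond. C6-C4 rises to a double bond, and C4-C3 drops to a double bond.

What is new in the product? C1 is now an aldehyde carbon, bearing its hydrogen and O9. C7 is a methylene link between C1 and C3. C6, C4 and C3 form the allene, with C6 bearing the isopropyl group and a hydrogen, and C3 bearing C7 and a hydrogen. As drawn, the product carries no stereo mark.

The geometries come from B3LYP-D3(BJ)/def2-SVP; the barriers, electronic energies in the gas phase, count from the reactant at its lowest located minimum. The barrier of this step: 28.0 kcal/mol at B3LYP-D3(BJ)/def2-SVP; 26.7 kcal/mol at B3LYP-D3(BJ)/def2-TZVP; the move, -1.3 kcal/mol. The class's own record, 112 steps computed alike: a median move of -1.1 kcal/mol, eight of ten from -1.8 kcal/mol to +0.3 kcal/mol: this step lies inside that span. A next step of this class computed alike: its barrier at B3LYP-D3(BJ)/def2-SVP plus the class's median, give or take 1.4 kcal/mol, is what to expect at B3LYP-D3(BJ)/def2-TZVP: it held in eight of ten or more of these steps. Held against this step: the sum, 26.9 kcal/mol, lies 0.2 kcal/mol from the barrier at B3LYP-D3(BJ)/def2-TZVP, 26.7 kcal/mol: inside the allowance.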